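I begin with what the forecaster could see. It saw the drawn structures, the list of bonds that change, and what was asked. It saw no energy, no length, no bond order. I want to keep that line clear before I go on.

The reaction is `N/[C:7](=[N:8]/[H])[CH2:2][CH:5]=[CH2:4]>>[CH3:4][CH:5]=[CH2:2].N[C:7]#[N:8]`. The reactant is `N/[C:7](=[N:8]/[H])[CH2:2][CH:5]=[CH2:4]`. I read it off. C7 carries an amino group, a double bond to N8, and a single bond to C2. N8 carries H8. C2 is a methylene group bonded to C5, and C5 is doubly bonded to C4, a terminal methylene carbon.

Now the products. One is `[CH3:4][CH:5]=[CH2:2]`, the other `N[C:7]#[N:8]`. I compare the pictures. C4-H8 forms. H8-N8 breaks. C2-C7 breaks. C5-C2 rises to a double bond, and C4-C5 drops to a single bond. The bond between C7 and N8 is drawn double in the reactant and triple in the product. I count the reacting atoms: H8, C4, C5, C2, C7, N8. At the transition state they form a ring of six atoms.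

What did the forecaster make of this? The forecaster reasoned from related cleavages of this ring type that expel a carbon-oxygen double bond. It thought that a nitrile as the leaving fragment would be costlier. The forecaster argued that C7 would have to rehybridise towards linearity inside the ring, and that this would push the barrier above its reference value. The forecaster also reasoned that the conjugation between the amino group and the carbon-nitrogen double bond would be only partly kept in the product.

On the look of the transition state, the forecaster expected a shift towards the products, since it judged the step to cost energy. It expected C2-C7 to be strongly stretched there. The forecaster reasoned that the angle at C7 would have to open considerably before the nitrile could form. For the hydrogen, the forecaster pictured H8 between N8 and C4, with the bond to N8 clearly lengthened. The forecaster concluded that the transition state would be late.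

That is the forecast. I turn to the calculation.

Bond orders (Wiberg, IAO basis) and IAO charges are ours, at B3LYP-D3(BJ)/def2-SVP on the geometries of the RGD1 data set. The saddle point and the energies are that set's own: electronic energies at B3LYP-D3/TZVP in the gas phase, each side as the set optimised it, each molecule on its own. The set assigned the saddle point to this reaction with a trained classifier, and it reports no path followed from it at a DFT level.

I take the geometry before any energy. The hydrogen comes up as my opening question. The optimised saddle point has H8-N8 measuring 1.39 Å at the transition state. On that distance, the forecast of 1.35 Å for H8-N8 came out 0.04 Å too short, which counts as a hit. The other side of the hydrogen shows C4-H8 measuring 1.31 Å.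

Next the heavy-atom bond. The ring at the saddle point holds C2-C7 measuring 2.08 Å. The forecast of 2.15 Å for C2-C7 came out 0.07 Å too long, which counts as a hit.

Lengths are one view. Bond orders are the other. I find a bond order of 0.39 for H8-N8 and a bond order of 0.40 for C2-C7. The new bond to carbon has a bond order of 0.49 for C4-H8. The three bonds that only change order show a bond order of 2.28 for C7-N8, a bond order of 1.49 for C5-C2 and a bond order of 1.34 for C4-C5.

Now the energies. The data set has a reaction energy of 16.0 kcal/mol. For the way back it has a 31.0 kcal/mol reverse barrier above the separate products. In the forward direction there is a barrier above the reactant that comes to 47.0 kcal/mol. Set against this number, the blind forecast of 58.0 kcal/mol for the barrier came out 11.0 kcal/mol too high.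

How far has each bond come? As shares of change: C4-H8 stands at 52% of its change in bond order at the transition state, and H8-N8 stands at 57% of its change in bond order. For the carbon-carbon bond, C2-C7 stands at 57% of its change in bond order. For the two breaking bonds side by side, C2-C7 and H8-N8 are about equally far along at the transition state. Over all three, the three forming and breaking bonds have made 55% of their change in bond order on average at the transition state. Where the saddle point stands between the two sides is my remaining question: the blind forecast that the transition state would be late does not hold: the saddle point is central.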